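What could the forecaster see of this step, and what stayed hidden from it? It saw the structures, the bonds that change, the level and the medium, and it saw no number of the calculation. The reaction as drawn is `C[B:8](C)[C@@H:2]1[CH:6]=[CH:5][CH:3]=[C:4]1c1cccc(Cl)c1>>C[B:8](C)[C@:4]1(c2cccc(Cl)c2)[CH:2]=[CH:6][CH:5]=[CH:3]1`. As drawn, from left to right, this step is a [1,5]-sigmatropic shift of a boryl group around a cyclopentadiene ring.

Read the drawing atom by atom. In the reactant the boron B8 carries two methyl groups and stands on C2, a saturated ring carbon. C2 is bonded to C6 and to C4, and C4 carries the chlorophenyl group. In the product the boron stands on C4 beside that aryl group, and C2 has become an alkene carbon. B8-C4 forms and B8-C2 breaks. C2-C6 and C3-C5 rise to double bonds, while C4-C3 and C5-C6 drop to single bonds.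

What can be reasoned from that alone? The forecaster pictured a bridged transition state with the boron above the ring bond between C2 and C4. It reasoned that the empty orbital on boron would bind to the diene during the slide. The forecaster expected partial bonds to both carbons at that point. It also expected a barrier below that of a hydrogen or alkyl shift around the same ring. The forecaster thought that the aryl group would be conjugated with the diene in the reactant. It reasoned that the aryl ring would be pulled out of conjugation once C4 became quaternary. The product should therefore lie above the reactant, and the saddle point should be pushed toward the product side. The forecaster concluded that the transition state would be late. Both partial bonds were expected to stay beyond a normal boron-carbon single bond and short of a broken contact. B8-C2 was expected to be the longer of the two. The forecaster reasoned that the late character and the climb to the product would add to the cost of the migration.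

What has to be known to test this? The place to start is where the boron stands. A length at the saddle point needs a reference at an end of the path. For the breaking bond that reference is B8-C2 measuring 1.61 Å at the reactant end of the path. The optimised saddle point has B8-C2 measuring 1.87 Å at the transition state; the forecast of 1.94 Å for B8-C2 is 0.07 Å longer than the calculated value and counts as a hit. The forming bond has its reference at the opposite end of the path, with B8-C4 measuring 1.64 Å at the product end of the path. The transition state shows B8-C4 measuring 1.76 Å at the transition state. The forecast of 1.89 Å for B8-C4 is 0.13 Å longer than the calculated value and counts as a hit. How do the two stand against each other? B8-C2 at the transition state, 1.87 Å, is longer than B8-C4, 1.76 Å.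

Lengths give positions, and the next thing to ask is how far the bonding has moved. By bond order is meant the Wiberg bond order in the IAO basis, by charge the IAO charge, at B3LYP-D3(BJ)/def2-SVP. The saddle point carries a bond order of 0.57 for B8-C4 at the transition state and a bond order of 0.44 for B8-C2. In the ring it has a bond order of 1.37 for C2-C6 and a bond order of 1.52 for C3-C5. Beside them stand a bond order of 1.19 for C4-C3 and a bond order of 1.37 for C5-C6. Measured from the two ends of the path, B8-C4 has made 69% of its change in bond order, and B8-C2 has made 61% of its change in bond order. The two forming and breaking bonds have made 65% of their change in bond order on average. On the position of the saddle point along the path, the blind forecast that the transition state would be late holds: the saddle point is late.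

Has charge moved among the reacting atoms? The calculation shows B8 with a charge of 0.34 e at the reactant end of the path and B8 with a charge of 0.29 e at the transition state. The carbon that gives up the boron has C2 with a charge of -0.24 e at the reactant end of the path and C2 with a charge of -0.19 e at the transition state. The carbon that receives it has C4 with a charge of 0.01 e at the reactant end of the path and C4 with a charge of -0.06 e at the transition state.

That leaves the question of energy: what does the shift cost? What follows is electronic energy at M06-2X/def2-TZVP on geometries from B3LYP-D3(BJ)/def2-SVP in the gas phase wherever nothing else is named, with each barrier counted from the reactant at its lowest located minimum. The two ends of the step are separated by a reaction energy of 6.8 kcal/mol in electronic energy between the separate, relaxed molecules of the two sides at M06-2X/def2-TZVP//B3LYP-D3(BJ)/def2-SVP in the gas phase. The saddle point stands at a 7.4 kcal/mol barrier in electronic energy above the reactant at its lowest located minimum at M06-2X/def2-TZVP//B3LYP-D3(BJ)/def2-SVP in the gas phase. The blind forecast of 14.0 kcal/mol for the barrier in electronic energy above the reactant at its lowest located minimum at M06-2X/def2-TZVP//B3LYP-D3(BJ)/def2-SVP in the gas phase lies 6.6 kcal/mol over the calculated value.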